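In `C[S@+:2]([CH2-:4])[CH2:8][CH2:6]C#N>>C[S:2][CH3:4].N#C[CH:6]=[CH2:8]`, a cyano group is bonded to C6, C6 is bonded to the methylene carbon C8, and C8 is bonded to the formally positive sulfur S2, which also carries a methyl group and the formally negative methylene carbon C4. The step drawn here, read from left to right, is an alpha',beta elimination of a free sulfonium ylide over five centres, the ylide carbon taking the beta hydrogen, giving an alkene and a sulfide. The reactant, `C[S@+:2]([CH2-:4])[CH2:8][CH2:6]C#N`, is one neutral molecule that holds both formal charges, plus on S2 and minus on C4. C6 bears H6, a second hydrogen and the cyano group, and C8 bears two hydrogens. H6-C4 forms and H6-C6 breaks, and in the same step C8-S2 breaks. At the saddle point the reacting atoms C4, H6, C6, C8 and S2 form a ring of five atoms. The step gives two separate molecules. In `C[S:2][CH3:4]`, S2 is a neutral sulfur bearing two methyl groups, and C4 with H6 is now one of them. In `[CH2:8]=[CH:6]C#N`, C6-C8 rises to a double bond; C6 bears the cyano group and one hydrogen, and C8 is a terminal methylene. In this class one molecule passes through the saddle point; its barriers here are measured from the reactant at its lowest located minimum, at B3LYP-D3(BJ)/def2-SVP, on that level's own geometries and harmonic frequencies, the gas ideal at 1 atm, 298.15 K. A free energy of activation holds more than the electronic barrier: the changes in zero-point energy and thermal enthalpy, and the entropy change times minus the temperature. In free energy the barrier of this step reads 5.1 kcal/mol, in electronic energy 6.9 kcal/mol: they differ by the correction, -1.8 kcal/mol. A median correction of -1.9 kcal/mol comes from 62 counted steps of the class; the range -2.4 kcal/mol to -1.3 kcal/mol covers four of five; the step told here lies inside that range. The electronic barrier of a further step, lowered by 1.9 kcal/mol, estimates the barrier in free energy; the margin, 0.6 kcal/mol, was enough for at least four in five counted steps. The rule's answer for this step is 5.0 kcal/mol, the calculated barrier 5.1 kcal/mol; they part by 0.1 kcal/mol: inside the margin.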